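Student: How far along its path does the saddle point lie when this vinyl ketone meets cyclopropene?

Tutor: Start with the bonds, in the reaction as drawn: `C1CC1[C:1]([CH:8]=[CH2:4])=[O:7].C1[CH:3]=[CH:2]1>>C1CC1[C:1]1=[CH:8][CH2:4][C@@H:3]2C[C@@H:2]2[O:7]1`. C4-C3 forms and O7-C2 forms, and those are the two new bonds. C3-C2 drops to a single bond, C1-O7 drops to a single bond, C4-C8 drops to a single bond, and C8-C1 rises to a double bond. No bond breaks outright: everything else that changes is a change of order.

Now look at the molecules on the left. The first is `C1CC1[C:1]([CH:8]=[CH2:4])=[O:7]`, a ketone: O7 is double-bonded to C1, C1 carries a cyclopropyl group, and C1 is also joined to C8, which is double-bonded to the methylene end C4. The second is `C1[CH:3]=[CH:2]1`, cyclopropene: C3 and C2 share the double bond, and each is bonded to the ring's methylene carbon, so this alkene lies inside a three-membered ring. On the right stands `C1CC1[C:1]1=[CH:8][CH2:4][C@@H:3]2C[C@@H:2]2[O:7]1`.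

As drawn, from left to right, this step is a hetero-Diels-Alder reaction of a heterodiene with an alkene.

Read along its chain, the heterodiene runs O7, C1, C8, C4, and the alkene brings C3 and C2. The two ends of that chain, C4 and O7, are the atoms that take on new partners, C3 and C2 respectively.

Next, see what each reacting atom bears. C4 carries two hydrogens, C8 carries one hydrogen, and O7 carries no substituent. C1 bears the cyclopropyl group, so a three-membered ring stands directly on the chain. C3 and C2 each carry one hydrogen, and their third neighbour is the methylene carbon they share.

In the product, C1, C8, C4, C3, C2 and O7 make a six-membered ring with one oxygen in it. The double bond of that ring lies between C8 and C1, and C1 keeps its cyclopropyl group alongside its bond to O7. The three-membered ring of the cyclopropene remains, fused to the new ring through C3 and C2, and both of these atoms are drawn as stereocentres.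

At the saddle point the reacting atoms form a ring of six atoms, and the shape is exo.

Energies are electronic, at B3LYP-D3(BJ)/def2-SVP in the gas phase, counted from the complex of the two partners; how far a bond has come means the share made of its change in Wiberg bond order between the path's two ends. 14.2 kcal/mol is the barrier, -49.9 kcal/mol the reaction energy. The saddle point in numbers: C4-C3 2.14 Å (bond order 0.36) and O7-C2 2.23 Å (bond order 0.22). At the saddle point the two forming bonds have come 29% of their way on the mean; its class, 165 steps computed alike, has a median of 35%, with eight of ten from 28% to 42%: this step lies at the lower edge of that span, within a point of its end. Up to a reaction energy of -29.0 kcal/mol, their median, these steps make up the more downhill half, with saddle points at a median of 30%; the other half at 39%: in this class the bonds have come less far at the saddle points of the more downhill steps; this step is of the more downhill half. Three classes computed alike, in the order of their median reaction energies, each with that median and with the median of how far the bonds have come at its saddle points: 222 steps of the kind a diimide reduction of an alkene: -71.4 kcal/mol, 21%; this step's own class, 165 steps: -29.0 kcal/mol, 35%; 45 steps of the kind a loss of dihydrogen from a cyclohexa-1,4-diene to an arene: -3.4 kcal/mol, 47%. Over the steps of this step's class the bond in C4-C3's place is the further along at the saddle point in 63 of every 100, the one in O7-C2's place in 0; in 37 the two are level or no call can be made; for this step no call can be made. On a next step of this step's class allow for 7 points to either side of the class's median: eight of ten or more of its steps lie within that; less far the more downhill that next step is.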